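Let us put the step on the board: `[C@H]1(c2[nH]c(N)nc2)Oc2c(c(ccc2)/[C:6](=[CH:4]\CN)[O:9][CH2:2][CH:3]=[CH2:7])N[C@@H]1CNC(=O)c1[nH]c(c(c1)Br)Br>>[nH]1c(N)ncc1[C@H]1Oc2cccc(c2N[C@@H]1CNC(=O)c1cc(c(Br)[nH]1)Br)[C:6]([C@H:4]([CH2:7][CH:3]=[CH2:2])CN)=[O:9]`. The forecaster pictured C2-O9 breaking and C7-C4 forming in one concerted act. This is the Claisen rearrangement of an allyl enol ether.

We can read the rest off the drawing. In the reactant O9 joins C6 to the allyl chain of C2, C3 and C7. C6 carries the aryl ring, and C4 carries the aminomethyl group. In the product C6-C4 drops to a single bond and O9-C6 turns into a double bond. C3-C2 becomes double and C7-C3 becomes single.

Now for the height of the barrier. The forecaster reasoned from the barrier of the parent reaction. It reasoned that the aryl ring on C6 should stabilise the enolate-like fragment by conjugation. The forecaster argued that the ring nitrogen and ring oxygen would make that ring rich in electrons, and that this should lower the barrier. Twisting of the aryl ring was thought to limit that gain. The aminomethyl group on C4 should add a slight cost at the forming bond, and its nitrogen might offer a weak contact with the oxygen that would roughly repay it, though the forecaster was probably mistaken about that contact, since the group lies trans to O9 across the C6-C4 double bond. The forecaster concluded that the barrier should sit somewhat under that of the parent.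

The geometry came from a second line of thought. The forecaster reasoned that the new carbonyl group should make the step strongly downhill, and that the breaking bond should be further along than the forming bond. It expected C2-O9 to stretch beyond its length in the parent, since the aryl group should promote dissociative character. C7-C4 was thought to stay the longer of the two partial bonds.

We turn to the calculation. Behind the energies and coordinates stands OrbMol v2, which is a neural network potential. Throughout, gas-phase electronic energy is meant, measured from the starting minimum, unless noted. The calculation assigns the step a -21.3 kcal/mol reaction energy between the path's two minima. How large is the barrier? The step faces a 31.9 kcal/mol barrier. The blind guess of 27.0 kcal/mol for the barrier lies 4.9 kcal/mol under the calculated value. The path was followed from one initial conformer.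

How far have the bonds changed at the saddle point? Here Wiberg bond orders were taken from GFN2-xTB. The two bonds that form and break carry C7-C4 with a bond order of 0.32 at the saddle and C2-O9 with a bond order of 0.47. In the enol part we read C6-C4 with a bond order of 1.45 and O9-C6 with a bond order of 1.35. In the allyl part we read C3-C2 with a bond order of 1.36 and C7-C3 with a bond order of 1.55.

Now the lengths. Take the breaking bond: the optimised structures have C2-O9 measuring 1.44 Å at the reactant end of the path and C2-O9 at 1.87 Å in the transition state. The guess of 2.00 Å for C2-O9 is 0.13 Å longer than the calculated value. The forming bond comes out with a C7-C4 separation of 1.54 Å in the path's last minimum and C7-C4 at 2.21 Å at the transition state. The guess of 2.30 Å for C7-C4 is 0.09 Å longer than the calculated value. The potential approximates ωB97M-V/def2-TZVPD. One shift fitted to DFT on like steps lowered the energy of the saddle point by three tenths of a kcal/mol.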